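`C[C:9](F)=[CH2:6].C[C:2](=[O:5])[O:3][OH:10]`

The structures as drawn carry a fluorine atom and a methyl group on C9 and two hydrogens on C6, the two carbons of the alkene's double bond, and a methyl group on the carbonyl carbon C2 of the peracid: `C[C:9](F)=[CH2:6].C[C:2](=[O:5])[O:3][OH:10]>>C[C@@:9]1(F)[CH2:6][O:10]1.C[C:2]([OH:5])=[O:3]`. As drawn, from left to right, this step is an epoxidation of an alkene by a peracid (the Prilezhaev reaction). In the alkene, C9 holds no hydrogen and C6 is a methylene end. In the peracid a chain runs from C2 through O3 to O10 and ends in H10, and C2 also carries the carbonyl oxygen O5. O10 is the outer oxygen of the peroxide link, bonded to O3 and to H10 and to nothing else. This is the atom handed over to the alkene: C6-O10 forms, C9-O10 forms, and O10-O3 breaks. The hydrogen stays with the peracid fragment: O10-H10 breaks and H10-O5 forms. On the alkene side, C6-C9 drops to a single bond. Within the acid fragment, C2-O5 drops to a single bond and O3-C2 rises to a double bond, so the two oxygens on C2 exchange roles: O3, a peroxide oxygen in the reactant, becomes the carbonyl oxygen, and O5 becomes the hydroxyl oxygen. The new ring in `C[C@@:9]1(F)[CH2:6][O:10]1` has three atoms, C6, C9 and O10; C9 now bears the fluorine, the methyl group, C6 and O10. The other product, `C[C:2]([OH:5])=[O:3]`, is acetic acid. The geometries come from B3LYP-D3(BJ)/def2-SVP; the barriers, electronic energies in the gas phase, count from the separated molecules. From B3LYP-D3(BJ)/def2-SVP to B3LYP-D3(BJ)/def2-TZVP this step's barrier goes from 13.5 kcal/mol to 14.9 kcal/mol: by +1.4 kcal/mol. Over 149 steps of the class, computed alike, that change has a median of +1.9 kcal/mol; its middle eight tenths run from +0.8 kcal/mol to +3.1 kcal/mol: this step lies inside that span. For a next step of this class computed alike: add the class's median to the barrier at B3LYP-D3(BJ)/def2-SVP and allow for 1.2 kcal/mol: so near the sum came to the barrier at B3LYP-D3(BJ)/def2-TZVP in eight of ten or more of these steps. On this step itself 13.5 kcal/mol with the median added gives 15.4 kcal/mol, 0.5 kcal/mol from the 14.9 kcal/mol at B3LYP-D3(BJ)/def2-TZVP: within that allowance.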